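The bonds to be made in `Brc1ccc[n:2]c1.C[C:8](=[O:9])[O:6][OH:3]>>Brc1ccc[n+:2]([O-:3])c1.C[C:8]([OH:9])=[O:6]` are N2-O3 and H3-O9, and those to be broken are O3-H3 and O3-O6. The step drawn here, read from left to right, is an oxidation of a pyridine at nitrogen to its N-oxide by a peracid. On the left stand two molecules. One is a bromopyridine, a six-membered ring of five carbons and one nitrogen, with the bromine on a ring carbon that is separated from the nitrogen by one further ring carbon. N2 is the ring nitrogen, bonded to two ring carbons and carrying no formal charge. The other molecule is peracetic acid: C8 bears a methyl group, a double bond to O9 and a single bond to O6, O6 is joined to O3, and O3 carries H3. On the right stand the bromopyridine N-oxide and acetic acid. O3 passes from O6 to N2, and in the N-oxide O3 has N2 as its sole partner. O3 carries a formal negative charge there, and N2 a formal positive charge. H3 passes from O3 to O9, which becomes the hydroxyl oxygen of acetic acid. C8-O9 drops to a single bond. O6-C8 rises to a double bond, and O6 becomes the carbonyl oxygen. Electronic energies in the gas phase are used throughout; only the level of the energy changes: the geometries are those of B3LYP-D3(BJ)/def2-SVP; by reaction energy is meant the difference between the separate, relaxed molecules of the two sides. This step's reaction energy reads -24.5 kcal/mol at B3LYP-D3(BJ)/def2-SVP and -23.6 kcal/mol at B3LYP-D3(BJ)/def2-TZVP: a shift of +0.9 kcal/mol. Within the class, over 58 counted steps, the shift has a median of +0.9 kcal/mol, eight of ten from +0.8 kcal/mol to +1.5 kcal/mol; among those counted, this step lies inside that span. As to a further step of the class, the estimate of the reaction energy at B3LYP-D3(BJ)/def2-TZVP is the value at B3LYP-D3(BJ)/def2-SVP plus 0.9 kcal/mol, allowing 0.6 kcal/mol, that span's farthest reach from its median; the margin is on the shift between the two levels alone, not on how accurate either level is. Worked on this step, -24.5 kcal/mol plus 0.9 kcal/mol makes -23.6 kcal/mol: the value at B3LYP-D3(BJ)/def2-TZVP, to the tenth.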